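`CC(C)(C)/[CH:4]=[CH:9]/[CH2:1][O:8][CH:2]=[CH2:6]>>CC(C)(C)[C@@H:4]([CH2:6][CH:2]=[O:8])[CH:9]=[CH2:1]`

`Br/[CH:4]=[CH:9]/[CH2:1][O:8][CH:2]=[CH2:6]>>Br[C@H:4]([CH2:6][CH:2]=[O:8])[CH:9]=[CH2:1]`

The two reactions shown share their class: either one, taken from left to right as drawn, is a Claisen-type [3,3]-sigmatropic rearrangement of an allyl vinyl or allyl aryl ether, sulfide or amine.

The two structures differ at C4 alone: the tert-butyl member has a tert-butyl group there, the bromo member a bromine atom. On the left-hand side of each reaction stands an open-chain ether: O8 links C1, a methylene carbon, to C2, a vinyl carbon double-bonded to C6. C1 is attached to C9, and C9 is double-bonded to C4. On the right-hand side stands an aldehyde that also carries a terminal alkene: C2 is the aldehyde carbon, attached to O8 and to C6, and C6 is a methylene carbon between C2 and C4. C9 and C1 make up the vinyl group on C4. The new bond on the right-hand side is C6-C4, and O8-C1 breaks. C2-O8 rises to a double bond, and so does C1-C9. C6-C2 drops to a single bond, and so does C9-C4. The changed group sits directly on C4, one of the atoms whose bonds change: on the left-hand side C4 is an alkene carbon, on the right-hand side a saturated carbon that holds C6 and C9 as well as the group.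

The same structures, optimised at B3LYP-D3(BJ)/def2-SVP, are used for both kinds of energy, and the harmonic frequencies come from that level; a difference of 1.0 kcal/mol or less is too close to call; above that, the lower reaction energy is the more negative or less positive one; the level B3LYP-D3(BJ)/def2-SVP and the gas phase are common to the four reaction energies; one definition serves both members: right-hand side less left-hand side, taken between the reactant and the product, each at its lowest located minimum; in the free energies the temperature is 298.15 K and each molecule is an ideal gas at 1 atm.

In electronic energy the reaction energy of the tert-butyl member is -13.0 kcal/mol and that of the bromo member -17.7 kcal/mol; the bromo member's reaction energy is the lower of the two, by 4.7 kcal/mol.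

The tert-butyl member has a reaction energy of -13.6 kcal/mol in free energy, the bromo member one of -18.3 kcal/mol, so that the bromo member lies 4.7 kcal/mol lower.

Subtracting the tert-butyl member's reaction energy from the bromo member's gives the energy of a formal exchange: the bromo member's reaction forwards, the tert-butyl member's backwards.

The tert-butyl member's reaction energy shifts by -0.6 kcal/mol between electronic energy and free energy; the bromo member's shifts by -0.6 kcal/mol: the difference stays at -4.7 kcal/mol, the same to the tenth.

The count for this class covers 1,477 pairs built from 1,515 reactions: the median shift of a reaction energy is 0.7 kcal/mol in size, the median change of a difference 0.6 kcal/mol; eight in ten differences change by 1.2 kcal/mol or less; for the 1,083 pairs that can be ranked in electronic energy, the ranking in free energy is the same in 939, reversed in none and too close to call in 144; this pair is part of that count.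

On a further pair from this class, the difference in electronic energy serves as the estimate in free energy, to within 1.2 kcal/mol eight times out of ten; of the 1,083 ranked pairs the ranking survives in 939; the 0.6 kcal/mol of a difference compares with 0.7 kcal/mol for a reaction energy on its own: larger, though not double; the accuracy of the harmonic treatment is not what these counts test.

The rule holds exactly here: the difference is the same to the tenth at both settings; the bromo member stays the lower member, in electronic energy and in free energy.

How often such an estimate holds was counted on some computed cases of the class; for further cases it may hold less often.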